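`C[Si](C)(C)[N:4]=[N+:9]=[N-:7].N#C[CH:8]=[CH2:2]>>C[Si](C)(C)[N:4]1[N:9]=[N:7][CH2:2][C@H:8]1C#N`

`C[Si](C)(C)[N:4]=[N+:9]=[N-:7].COC[CH:8]=[CH2:2]>>COC[C@H:8]1[N:4]([Si](C)(C)C)[N:9]=[N:7][CH2:2]1`

One class holds both reactions shown: taken from left to right as drawn, either one is a 1,3-dipolar cycloaddition of an azide to an alkene.

The single change between the two structures is the group on C8: a cyano group in the cyano member, a methoxymethyl group in the methoxymethyl member. On the left-hand side of each reaction stand two molecules. One is trimethylsilyl azide, with the silicon on N4 of the azide chain N4, N9, N7. The other is an alkene with its double bond between C8 and C2: acrylonitrile in the cyano member, allyl methyl ether in the methoxymethyl member. On the right-hand side stands one molecule with a ring of five atoms: N4, N9, N7, C2 and C8. Two bonds form in both reactions, N4-C8 and N7-C2. C8-C2 drops to a single bond, and N4-N9 drops to a single bond. The formal charges on N9 and N7 are gone. No pair of atoms linked on the left-hand side is unlinked on the right-hand side. The changed group stands on C8, an atom whose bonds change, on both sides. In the cyano member the carbon of the cyano group is bonded directly to C8. In the methoxymethyl member a methylene carbon is bonded to C8, and the ether oxygen stands on that methylene carbon.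

The same structures, optimised at B3LYP-D3(BJ)/def2-SVP, are used for both kinds of energy, and the harmonic frequencies come from that level; one definition serves both members: right-hand side less left-hand side, taken between the separate, relaxed molecules of the two sides; two reaction energies within 1.0 kcal/mol of each other are too close to call; otherwise the more negative one is named as the lower; the reaction energies compared come from the single level B3LYP-D3(BJ)/def2-SVP, for the gas phase; each free energy is that of ideal gases at 1 atm and 298.15 K; two molecules end as one in both reactions: translation and rotation are given up for vibration, a loss of entropy that the free energy counts and the electronic energy does not. The cyano member's reaction energy in electronic energy amounts to -18.5 kcal/mol, the methoxymethyl member's to -26.0 kcal/mol; the methoxymethyl member's reaction energy is the lower of the two, by 7.5 kcal/mol. In free energy the reaction energy of the cyano member is -1.2 kcal/mol and that of the methoxymethyl member -7.4 kcal/mol, so that the methoxymethyl member lies 6.2 kcal/mol lower. Subtracting the cyano member's reaction energy from the methoxymethyl member's gives the energy of a formal exchange: the methoxymethyl member's reaction forwards, the cyano member's backwards. The shifts from electronic energy to free energy are +17.3 kcal/mol (the cyano member) and +18.6 kcal/mol (the methoxymethyl member): the difference goes from -7.5 kcal/mol to -6.2 kcal/mol, a change of 1.3 kcal/mol. From 505 reactions of this class 490 pairs were formed and counted: the median sizes are 17.6 kcal/mol for the shift of a reaction energy and 0.4 kcal/mol for the change of a difference; in eight pairs out of ten the change stays at 0.7 kcal/mol or less; a lower member can be named in electronic energy in 350 pairs: in free energy the same member is lower in 320, the other in 1, and the call is too close in 29; this pair was itself counted. In the case of one more pair from this class, no correction is applied: the difference in electronic energy is taken over in free energy, and eight times out of ten that misses by 0.7 kcal/mol or less; of the 350 ranked pairs the ranking survives in 320; single reaction energies are shifted at least twice as much, 17.6 kcal/mol against 0.4 kcal/mol in the median; whether the harmonic treatment is right in itself, these counts do not say. This pair: a change of 1.3 kcal/mol in the difference, outside the 0.7 kcal/mol that covers eight pairs in ten; and the methoxymethyl member keeps the lower reaction energy from electronic energy to free energy.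

How often such an estimate holds was counted on some computed cases of the class; for further cases it may hold less often.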